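Here is the step, and I want you to read it as a list of bonds: `CC(=O)c1cnc[c:5]([N:7]=[N+:8]=[N-:3])[n:4]1>>CC(=O)c1cnc[c:5]2[n:7][n:8][n:3][n:4]12`. One bond has to be made, N4-N3, and the drawing marks none that has to be broken. What do you see on the left? You see a six-membered ring with two nitrogens, N4 among them. An acetyl group stands on the ring carbon on one side of N4, and on its other side C5 carries the azide chain N7, N8, N3. The formal charges sit on that chain, plus on N8 and minus on N3. Where does the chain end up? Its terminal atom, N3, bonds to the ring nitrogen N4. The new ring runs through N4, C5, N7, N8 and N3, five atoms, and it shares N4 and C5 with the old ring. On the right the formal charges are gone.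

The step drawn here, read from left to right, is an azide-tetrazole ring closure.

Now, what does it cost to get across? The saddle point and the minima on both sides of it were optimised at B3LYP-D3(BJ)/def2-SVP. Every other level you meet here is a single point on those same structures. That leaves you two open questions. How far does the barrier differ from level to level? And how high is it at each of them? You need the convention in place before any number: what follows is electronic energy at B3LYP-D3(BJ)/def2-SVP in the gas phase, with each barrier counted from the reactant at its lowest located minimum, wherever nothing else is named.

Take the shifts, then, starting with the second level. Set against B3LYP-D3(BJ)/def2-SVP, PBE0-D3(BJ)/def2-TZVP//B3LYP-D3(BJ)/def2-SVP lowers the barrier, counted from the reactant at its lowest located minimum, by 1.1 kcal/mol; both barriers are in electronic energy in the gas phase. And what about the third level? Set against B3LYP-D3(BJ)/def2-SVP, ωB97M-V/def2-TZVP//B3LYP-D3(BJ)/def2-SVP moves the barrier, counted from the reactant at its lowest located minimum, by 0.7 kcal/mol: the two values count as about the same; both barriers are in electronic energy in the gas phase.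

Now for the barriers themselves, level by level. With the saddle point and the minima on both sides kept as optimised at B3LYP-D3(BJ)/def2-SVP, the barrier in electronic energy above the reactant at its lowest located minimum in the gas phase comes to 22.2 kcal/mol at B3LYP-D3(BJ)/def2-SVP, 21.1 kcal/mol at PBE0-D3(BJ)/def2-TZVP and 21.5 kcal/mol at ωB97M-V/def2-TZVP.

One more quantity is left for you to look at: the energy between the two ends of the path. The calculation gives a reaction energy that comes to 5.4 kcal/mol in electronic energy between the reactant and the product, each at its lowest located minimum at B3LYP-D3(BJ)/def2-SVP in the gas phase. Next stands a reaction energy that comes to 0.0 kcal/mol in electronic energy between the reactant and the product, each at its lowest located minimum at PBE0-D3(BJ)/def2-TZVP//B3LYP-D3(BJ)/def2-SVP in the gas phase. Then comes a reaction energy that comes to 0.3 kcal/mol in electronic energy between the reactant and the product, each at its lowest located minimum at ωB97M-V/def2-TZVP//B3LYP-D3(BJ)/def2-SVP in the gas phase.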